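`Cc1nc(N/N=C/c2ccc(Cl)cc2Cl)sc1[C:1](C)=[O:5].[RuH:4]1<-2<-3<-4<-5<-6(<-[NH:3](CC[O]1)C)<-[c]1([cH]2[cH]3[c]6([cH]5[cH]14)C)C(C)C`

The organic partner is a thiazolyl methyl ketone: C1, double-bonded to O5, carries a methyl group and is bound to a thiazole ring that also bears a methyl group and a hydrazone ending in a dichlorophenyl ring. This ketone meets a ruthenium hydride complex: `Cc1nc(N/N=C/c2ccc(Cl)cc2Cl)sc1[C:1](C)=[O:5].[RuH:4]1<-2<-3<-4<-5<-6(<-[NH:3](CC[O]1)C)<-[c]1([cH]2[cH]3[c]6([cH]5[cH]14)C)C(C)C>>Cc1nc(N/N=C/c2ccc(Cl)cc2Cl)sc1[C@H:1](C)[OH:5].[Ru:4]<-1<-2<-3<-4<-56([O]CC[N:3]6C)<-[cH]6[c]1(C)[cH]2[cH]5[c]4(C(C)C)[cH]63`. What happens here is the reduction of a carbonyl group by a ruthenium hydride and the amine bound beside it. In the starting complex Ru4 carries cymene and an amino alkoxide. The source of both energies and geometries is the neural network potential OrbMol v2. H4 is bonded to Ru4, and H3 is bonded to N3, the amine nitrogen held by Ru4. In the drawing C1-H4 and O5-H3 form, and Ru4-H4 and N3-H3 break. The two drawn molecules lie together as one complex at the start and at the end.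

The forecaster was given the drawing, the kind of step, the method and a note on the starting form, and no number. The forecaster reasoned that the electron-rich ring ligand and the anionic alkoxide pushed H4 towards C1, while H3 was acidic enough to bind O5 in a concerted, asynchronous passage. It expected the hydride to lead and the proton to follow late, perhaps after the saddle point. It judged the ketone only mildly electrophilic, as the hydrazone nitrogen donated through the thiazole into the carbonyl and conjugation with C1 had to be partly lost as C1 pyramidalised. It judged the steric burden from the methyl on C1 and from the cymene to be minor. It reasoned that the barrier was low, yet not trivial, as the start had to pay for the hydrogen bond from N3-H3 to O5. It expected a slightly uphill change overall, with the new carbon-hydrogen and oxygen-hydrogen bonds offset by the loss of the metal hydride and of conjugation. It pictured C1-H4 as still long at the saddle point and Ru4-H4 as only modestly stretched.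

OrbMol v2 was fitted to ωB97M-V/def2-TZVPD, and a small network taught at that level on similar steps corrected the electronic energies. Electronic energies include no zero-point energy, and a hydrogen moves in this step. Gas-phase electronic energy is meant, counted from the starting minimum. The path crosses a saddle point 14.9 kcal/mol above the start. Just one starting conformer and arrangement of the partners was followed. The aromatic ring on C1 points away from the ring ligand of Ru4, and the opposite arrangement was not computed. The second minimum sits 2.6 kcal/mol above the first, which leaves a return barrier of 12.3 kcal/mol. The guess of 9.0 kcal/mol for the barrier turned out 5.9 kcal/mol too low. For end minus start the forecast stood at 3.0 kcal/mol, 0.4 kcal/mol too high. No bond lengths are given for the start and the end, as too few were checked. The hydride still bridges metal and carbon at the transition state, nearer to carbon, while the proton is on the move. C1-H4 is 1.18 Å in the transition structure, and at the transition state Ru4-H4 is 1.98 Å. The guess for C1-H4 at the saddle point, 1.58 Å, ended up 0.40 Å too long, and for Ru4-H4 in the transition state the guess came to 1.72 Å, 0.26 Å too short. N3-H3 is 1.15 Å at the transition state, and O5-H3 stands at 1.38 Å at the transition state. The angle Ru4-H4-C1 is 151° at the saddle, and the angle N3-H3-O5 is 170° at the saddle point. At the saddle point O5-C1 comes to 1.34 Å, and Ru4-N3 is 2.11 Å at the saddle point. The path runs through to the alcohol, and it is less sure that no ion pair, with the hydride alone moved, lies on the way behind a saddle point of its own.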